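Student: Which bonds have to be made and broken in `CC(=O)[C:1]#[N+:4][O-:2].FC(F)(F)[C:8]#[CH:5]>>CC(=O)[c:1]1[n:4][o:2][cH:5][c:8]1C(F)(F)F`, and where does this step stand in its class?

Tutor: Two bonds have to be made, C1-C8 and O2-C5. As drawn, from left to right, this step is a 1,3-dipolar cycloaddition of a nitrile oxide to an alkyne. On the left stands the nitrile oxide `CC(=O)[C:1]#[N+:4][O-:2]`. Its C1 is triple-bonded to N4, N4 carries the formal positive charge, and O2, singly bonded to N4, carries the formal negative charge. C1 also bears an acetyl group. The partner is the alkyne `[CH:5]#[C:8]C(F)(F)F`, with its triple bond between C8 and C5. C5 is the terminal carbon and carries a hydrogen, while C8 carries the trifluoromethyl group. The right side is one molecule, `CC(=O)[c:1]1[n:4][o:2][cH:5][c:8]1C(F)(F)F`, with a five-membered ring that runs through C1, N4, O2, C5 and C8 and has no formal charges. N4 and O2 carry no substituent in this ring. No bond is lost outright as drawn: with the ring written in alternating double bonds, C1-N4 and C8-C5 are double bonds where the left side has triple bonds. The acetyl group and the trifluoromethyl group stand on adjacent ring carbons. One set of geometries, optimised at B3LYP-D3(BJ)/def2-SVP, serves both levels; by reaction energy is meant the difference between the separate, relaxed molecules of the two sides; electronic energies in the gas phase are used throughout. The reaction energy of this step is -87.1 kcal/mol at B3LYP-D3(BJ)/def2-SVP, -80.2 kcal/mol at B3LYP-D3(BJ)/def2-TZVP, a shift of +6.9 kcal/mol. In this class, with 231 steps counted, the shift has its median at +6.5 kcal/mol; +5.4 kcal/mol to +7.7 kcal/mol holds eight of ten; this step, one of those counted, lies inside that span. On a further step of the class, add 6.5 kcal/mol to its reaction energy at B3LYP-D3(BJ)/def2-SVP to estimate the one at B3LYP-D3(BJ)/def2-TZVP, usually to within 1.2 kcal/mol, that span's farthest reach from its median; the margin is on the shift between the two levels alone, not on how accurate either level is. On this step: -87.1 kcal/mol plus 6.5 kcal/mol gives -80.6 kcal/mol; the calculation at B3LYP-D3(BJ)/def2-TZVP has -80.2 kcal/mol; the difference, 0.4 kcal/mol, is inside the margin.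

How often such an estimate holds was counted on some computed cases of the class; for further cases it may hold less often.

With the geometries unchanged, a better level, ωB97M-V/def2-TZVP, gives this step a reaction energy of -90.8 kcal/mol.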